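The groups on the reacting atoms can be read straight off the drawing of the step: `CC[N@H+:3]([O-:5])[CH2:2]N>>CC[NH:3][O:5][CH2:2]N`. The steps classed with this one are steps that start from one molecule, taken from a public data set and computed anew; they share one pattern of bonds with it: a carbon-oxygen bond forms and a carbon-nitrogen bond breaks. In the steps of one class the same bonds change and the same ones share an atom; the members have at most 10 non-hydrogen atoms. N3 is the centre of the reactant. It carries four different groups: an ethyl group, one hydrogen, O5 and the methylene carbon C2. It is drawn with a set configuration and a formal positive charge. O5 is bonded to N3 alone and bears the formal negative charge. The molecule is an amine oxide, with opposite charges on two neighbouring atoms and neutral overall. C2 has a primary amino group as its other substituent, so the reacting carbon stands between two nitrogens, N3 and the amino nitrogen. C2 and O5 both sit on N3, and the three atoms make up the whole reacting centre. One molecule goes in and one comes out, with no partner: C2-N3 breaks and C2-O5 forms. What is new in the product is the bond from the methylene carbon to oxygen: C2 now bears O5 and the amino group, O5 is a neutral oxygen with two bonds, bridging C2 and N3, and N3 is a neutral amine nitrogen bearing the ethyl group, its hydrogen and O5. The geometries come from B3LYP-D3(BJ)/def2-SVP; the barriers, electronic energies in the gas phase, count from the minimum at the reactant end of the path. From B3LYP-D3(BJ)/def2-SVP to ωB97M-V/def2-TZVP this step's barrier goes from 50.4 kcal/mol to 52.8 kcal/mol: by +2.4 kcal/mol. The class's own record, 145 steps computed alike: a median move of +0.6 kcal/mol, eight of ten from -2.4 kcal/mol to +2.8 kcal/mol: this step lies inside that span. A median move of +0.6 kcal/mol is less than the scatter around it: the allowance counts for more than the median; the barrier at ωB97M-V/def2-TZVP of a next step computed alike is estimated by its barrier at B3LYP-D3(BJ)/def2-SVP with the class's median added, give or take 3.0 kcal/mol: the sum lay that near in eight of ten or more of the steps counted. With nothing added this step's barriers at B3LYP-D3(BJ)/def2-SVP and at ωB97M-V/def2-TZVP lie 2.4 kcal/mol apart; the sum with the median, 51.0 kcal/mol, is 1.8 kcal/mol off, within the allowance. This step belongs to the 145 steps counted.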